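Which bonds do I watch when this azimine meets this alkyne, and in what order do they change?

Good question, and we can take it slowly. Start with the drawing: `COC(=O)[N-:3]/[N+:8](C)=[N:2]/C.CC(=O)[C:5]#[CH:6]>>COC(=O)[N:3]1[N:8](C)[N:2](C)[CH:6]=[C:5]1C(C)=O`

In the left-hand molecule three nitrogens form a chain. N8 stands in the middle and carries a methyl group and the formal positive charge. N3, at one end of the chain, carries the formal negative charge and a methoxycarbonyl group. N2, at the other end, carries a methyl group and is drawn with a double bond to N8. The second partner is a short alkyne. C5 carries an acetyl group, and C6 carries a hydrogen. So the two ends of the triple bond differ, and the two ends of the nitrogen chain differ as well.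

Now compare the two sides of the arrow. On the right, N2 is bonded to C6 and N3 is bonded to C5. The acetyl group on C5 therefore ends up next to the nitrogen with the methoxycarbonyl group, and the hydrogen on C6 ends up next to a nitrogen with a methyl group. Walk round the ring on the right: N3, N8, N2, C6, C5, and back to N3.

The step drawn here, read from left to right, is a 1,3-dipolar cycloaddition of an azimine to an alkyne.

Read the drawing bond by bond. N2-C6 forms and N3-C5 forms, so two bonds are new. N2-N8 drops to a single bond, and C6-C5 drops to a double bond. The product holds a five-membered ring, and its drawing carries no formal charges.

That leaves the open questions, and the drawing settles none of them. Where along the path does the transition state lie? How high is it? Do the two new bonds change together or one after the other? Does the path stop anywhere at an intermediate?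

Two conventions come in here. Energies are given in electronic energy at B3LYP-D3(BJ)/def2-SVP in the gas phase, unless something else is named, and a barrier is counted from the complex of the two partners. Likewise, by bond order is meant the Wiberg bond order in the IAO basis, by charge the IAO charge.

The pairs of atoms to look at are N2 and C6, and N3 and C5. Take them at a point on the climb. 26% into the stretch of the path in which the bonds change, the electronic energy at B3LYP-D3(BJ)/def2-SVP in the gas phase stands at 11.1 kcal/mol above the complex of the two partners; N2-C6 is 2.12 Å long (bond order 0.27), N3-C5 is 2.45 Å long (0.13).

Next comes the top of the climb. Where does it lie? The transition state comes at 36% of the stretch of the path in which the bonds change. Judged by how far the bond changes have come, the transition state is early.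

How high is it? The climb comes out as a barrier of 12.3 kcal/mol in electronic energy above the complex of the two partners at B3LYP-D3(BJ)/def2-SVP in the gas phase. Beside it stands a barrier of 17.2 kcal/mol in electronic energy above the complex of the two partners at ωB97M-V/def2-TZVP//B3LYP-D3(BJ)/def2-SVP in the gas phase.

Now take your question about the sequence of the two new bonds. Along the path N2-C6 changes before N3-C5. N2-C6 is half changed at 43% of the stretch of the path in which the bonds change, and N3-C5 is half changed at 66% of that stretch.

Is there a stop on the way? The path runs in one stage.

Go past the saddle now, and look at the same two pairs of atoms once more. 99% into the stretch of the path in which the bonds change, the electronic energy at B3LYP-D3(BJ)/def2-SVP in the gas phase stands at 34.0 kcal/mol below the complex of the two partners; N2-C6 is 1.41 Å long (bond order 1.10), N3-C5 is 1.53 Å long (0.94). At 99% of that stretch the path is not yet at its end: the energy there lies 22.4 kcal/mol above the minimum at the product end of the path. The step comes with a -56.4 kcal/mol reaction energy in electronic energy between the minima at the two ends of the path at B3LYP-D3(BJ)/def2-SVP in the gas phase.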